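Exam question: for the step `CC=[C:9]=[O:5].CO[C:3](C)=[C:2]=O>>C/C=[C:9]1/[O:5][C:2](=O)[C@@:3]1(C)OC`, which bonds change between the labelled atoms, what barrier does it have in each of two kinds of calculation, and what allowance does that give for a next step of its class? As drawn, from left to right, this step is a [2+2] cycloaddition of two ketenes to a 4-alkylidene beta-lactone (the diketene type). C3 bears a methoxy group and a methyl group, and it is the terminal carbon of the ketene `CO[C:3](C)=[C:2]=O`. Its double bond runs to C2, the central carbon of that ketene, and C2 also bears a carbonyl oxygen that has no label. The other ketene, `CC=[C:9]=[O:5]`, has C9 as its central carbon. C9 is doubly bonded to O5, the oxygen of that ketene, and on its other side it is doubly bonded to a carbon that bears a methyl group and a hydrogen atom. Each molecule therefore brings two double bonds in a row at its central carbon. Two bonds form, and each joins one ketene to the other. C3-C9 forms between the terminal carbon of the methoxy-bearing ketene and the central carbon of its partner. C2-O5 forms between the central carbon of the methoxy-bearing ketene and the oxygen of its partner. C3-C2 drops to a single bond, and C9-O5 drops to a single bond. The new ring of `C/C=[C:9]1/[O:5][C:2](=O)[C@@:3]1(C)OC` has four atoms and runs C3, C2, O5, C9 and back to C3. C3 now bears the methoxy group, the methyl group and two ring bonds; C2 bears the carbonyl oxygen and O5; C9 bears O5 and keeps its double bond to the methyl-bearing carbon, now outside the ring. Geometries from B3LYP-D3(BJ)/def2-SVP; on them electronic energies in the gas phase, barriers from the separated molecules. Between B3LYP-D3(BJ)/def2-SVP and B3LYP-D3(BJ)/def2-TZVP this step's barrier moves by +3.0 kcal/mol: from 13.1 kcal/mol to 16.1 kcal/mol. Among the 266 steps of its class computed alike the median move is +2.5 kcal/mol; between +1.2 kcal/mol and +3.4 kcal/mol lie eight of ten: this step lies inside that span. A next step of this class computed alike: its barrier at B3LYP-D3(BJ)/def2-SVP plus the class's median, give or take 1.3 kcal/mol, is what to expect at B3LYP-D3(BJ)/def2-TZVP: it held in eight of ten or more of these steps. For this step the sum is 15.6 kcal/mol and the barrier at B3LYP-D3(BJ)/def2-TZVP 16.1 kcal/mol: 0.5 kcal/mol apart, within the allowance.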